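`[CH2:4]=[CH2:9].C=[C:2]=[CH:5][CH2:3]C`

Bonds to be made: C4-H3 forms and C9-C2 forms. Bond to be given up: C3-H3 breaks. I start from that list and read the rest off the structures.

The two molecules are `[CH2:4]=[CH2:9]` and `C=[C:2]=[CH:5][CH2:3]C`. The product is `C=[C:2](/[CH:5]=[CH:3]\C)[CH2:9][CH3:4]`. H3 sits on C3 at the start and on C4 at the end. C9 is attached to C2 in the product. That much is fixed.

Now the bonds in between. C9-C4 drops to a single bond. C2-C5 drops to a single bond. C5-C3 rises to a double bond. I walk round the reacting atoms: C2, C5, C3, H3, C4, C9, and back to C2. At the saddle point the reacting atoms form a ring of six atoms. Good, the step is clear to me.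

The saddle point and the minima on both sides were optimised at B3LYP-D3(BJ)/def2-SVP. Every other level is a single point on those structures.

What is open? How high is the barrier at the level of the geometries? What do the other levels give for it? What does the dispersion term do to it?

I fix the convention before any energy: what follows is electronic energy at B3LYP-D3(BJ)/def2-SVP in the gas phase wherever nothing else is named, with each barrier counted from the separated molecules.

I begin with the level of the geometries, where the calculation finds a 25.1 kcal/mol barrier in electronic energy above the separated molecules at B3LYP-D3(BJ)/def2-SVP in the gas phase.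

Next I take away the dispersion term and keep everything else, and the result is a 31.6 kcal/mol barrier in electronic energy above the separated molecules at B3LYP/def2-SVP//B3LYP-D3(BJ)/def2-SVP in the gas phase.

For the term itself, at B3LYP-D3(BJ)/def2-SVP, in electronic energy, the D3(BJ) dispersion term lowers the barrier, counted from the separated molecules, by 6.5 kcal/mol.

One level is left, and there the step shows a 32.6 kcal/mol barrier in electronic energy above the separated molecules at ωB97M-V/def2-TZVP//B3LYP-D3(BJ)/def2-SVP in the gas phase.

As for the shift, set against B3LYP-D3(BJ)/def2-SVP, ωB97M-V/def2-TZVP//B3LYP-D3(BJ)/def2-SVP raises the barrier, counted from the separated molecules, by 7.5 kcal/mol, both in electronic energy in the gas phase.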